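`C/[CH:2]=[C:7](N)\[C:8](C)=[C:6](/C)N`

The bonds that have to change, named by their atom labels, lie among C2, C7, C8 and C6 in `C/[CH:2]=[C:7](N)\[C:8](C)=[C:6](/C)N>>C[CH:2]1[C:7](N)=[C:8](C)[C:6]1(C)N`. Sorted by what happens to the bonds, this step stands with steps that start from one molecule, from a public data set, recomputed alike, in which likewise a carbon-carbon bond forms, a carbon-carbon single bond becomes a double bond and two carbon-carbon double bonds become single bonds. Of a structure only the changing bonds, and which of them have an atom in common, decide on membership; 10 non-hydrogen atoms is the largest member's size. The reactant is an open-chain conjugated diene: its carbon chain runs C2, C7, C8, C6, with double bonds at C7-C2 and C8-C6 and a single bond at C7-C8. At one end of the diene, C2 carries one hydrogen and a methyl group. The inner atom C7 carries an amino group and the inner atom C8 a methyl group. At the other end, C6 carries a methyl group and an amino group. The two ends of the diene are the atoms to be joined: C6-C2 forms. C7-C2 drops to a single bond, C8-C6 drops to a single bond, and C7-C8 rises to a double bond. The reacting atoms C2, C7, C8 and C6 form a ring of four atoms at the saddle point. The product is a cyclobutene, an isomer of the reactant, with a new four-membered carbon ring whose one double bond is C7-C8; C2 now bears its hydrogen and methyl group on a saturated ring carbon, and C6 its methyl and amino groups. The geometries come from B3LYP-D3(BJ)/def2-SVP; the barriers, electronic energies in the gas phase, count from the minimum at the reactant end of the path. -1.4 kcal/mol: by so much this step's barrier moves from M06-2X/def2-TZVP, 38.8 kcal/mol, to ωB97M-V/def2-TZVP, 37.4 kcal/mol. That move has a median of -1.5 kcal/mol in its class (388 steps computed alike) and runs from -1.9 kcal/mol to -1.1 kcal/mol in eight of ten: this step lies inside that span. Take the barrier at M06-2X/def2-TZVP of a next step computed alike and add the median of its class; the barrier at ωB97M-V/def2-TZVP should lie within 0.4 kcal/mol of that: eight of ten or more of the counted steps lay inside. For this step the sum of 38.8 kcal/mol and the median is 37.3 kcal/mol; the barrier at ωB97M-V/def2-TZVP is 37.4 kcal/mol, 0.1 kcal/mol away, within the allowance; without the median the distance is 1.4 kcal/mol. The 388 steps counted include this step.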